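Can you take me through this step, atom by atom, and tell me what stands on each side: `C[C:6]#[N+:9][O-:1].COC[C:5](C(=O)OC)=[CH2:3]>>COC[C@:5]1(C(=O)OC)[C:6](C)=[N:9][O:1][CH2:3]1`?

Gladly; begin with the reacting atoms as drawn. In the nitrile oxide `C[C:6]#[N+:9][O-:1]`, C6 carries a methyl group and is triple-bonded to N9, and N9 is bonded to O1. N9 bears a formal positive charge and O1 a formal negative charge. In the alkene `[CH2:3]=[C:5](COC)C(=O)OC`, C5 carries a methoxymethyl group and a methyl ester group, and it is double-bonded to C3, a methylene end.

As drawn, from left to right, this step is a 1,3-dipolar cycloaddition of a nitrile oxide to an alkene.

On the product side stands one molecule, `COC[C@@:5]1(C(=O)OC)[CH2:3][O:1][N:9]=[C:6]1C`, with a ring of five atoms: C5, C6, N9, O1 and C3, in that order. Two bonds are new. C6-C5 forms between the nitrile oxide's carbon and the alkene carbon that bears the two groups. O1-C3 forms between the oxygen and the methylene end. No bond breaks as drawn. C6-N9 drops to a double bond, and C5-C3 drops to a single bond. N9 and O1 carry no formal charge in the product. C5 now bears four different groups, C6 and C3 of the ring, the methoxymethyl group and the methyl ester group, and the product is drawn with one configuration at this centre.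

A reaction energy is the difference between the separate, relaxed molecules of the two sides; the energies are electronic, in the gas phase; the geometries come from B3LYP-D3(BJ)/def2-SVP and stay the same at both levels.

From B3LYP-D3(BJ)/def2-SVP to ωB97M-V/def2-TZVP this step's reaction energy goes from -40.0 kcal/mol to -46.2 kcal/mol; the shift is -6.2 kcal/mol.

Within the class, over 1,539 counted steps, the same change of level shifts the reaction energy by -7.2 kcal/mol in the median, by -9.6 kcal/mol to -5.8 kcal/mol in eight of ten; this step is among those counted and lies inside that span.

On a further step of the class, take 7.2 kcal/mol off the value at B3LYP-D3(BJ)/def2-SVP, and the result estimates its reaction energy at ωB97M-V/def2-TZVP, usually to within 2.4 kcal/mol, that span's farthest reach from its median; the margin tells how well the one level can stand in for the other in this class, not how accurate either is.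

Worked on this step, -40.0 kcal/mol less 7.2 kcal/mol makes -47.2 kcal/mol, where ωB97M-V/def2-TZVP gives -46.2 kcal/mol, a gap of 1.0 kcal/mol, inside the margin.

How often such an estimate holds was counted on some computed cases of the class; for further cases it may hold less often.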